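`O=[c:3]1[o:4][c:1](-c2ccc(Cc3ccccc3)s2)[n:5][s:2]1`

Look at what is drawn before you think about energy. The ring has five members. Going round it you meet C1, O4, C3, S2 and N5. C3 lies between O4 and S2, and it carries a carbonyl oxygen outside the ring. C1 lies between O4 and N5, and it carries a thiophene ring whose far position holds a benzyl group. Here is the whole step: `O=[c:3]1[o:4][c:1](-c2ccc(Cc3ccccc3)s2)[n:5][s:2]1>>O=[C:3]=[O:4].c1ccc(Cc2ccc([C:1]#[N+:5][S-:2])s2)cc1`. The step drawn here, read from left to right, is a loss of carbon dioxide from a 1,3,4-oxathiazol-2-one to a nitrile sulfide. Which bonds go? C1-O4 and S2-C3 break. What changes beside them? C3-O4 rises to a double bond in the carbon dioxide, and C1-N5 rises to the triple bond of the nitrile sulfide.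

What should such a step cost, judged from the structures alone? The forecaster reasoned that carbon dioxide would be a very stable product. It expected the carbonyl at C3 to make the break of S2-C3 cheaper. The forecaster argued that making the nitrile sulfide would consume much of the energy released. The thienyl ring on C1 should give some help through conjugation. The forecaster concluded that a ring falling into two neutral fragments would need heating. The electronic reaction energy should land close to thermoneutral and slightly uphill.

So how high is the saddle point? Before any figure, fix the convention: barriers are counted from the reactant at its lowest located minimum; unless something else is named they are given in electronic energy, in the gas phase, at ωB97M-V/def2-TZVP//B3LYP-D3(BJ)/def2-SVP. The calculation gives a barrier of 41.4 kcal/mol in electronic energy above the reactant at its lowest located minimum at ωB97M-V/def2-TZVP//B3LYP-D3(BJ)/def2-SVP in the gas phase. The blind forecast of 32.0 kcal/mol for the barrier in electronic energy above the reactant at its lowest located minimum at ωB97M-V/def2-TZVP//B3LYP-D3(BJ)/def2-SVP in the gas phase was 9.4 kcal/mol too low.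

Now walk through the kinds of energy, starting from that bare electronic number. The first rung is a barrier of 39.4 kcal/mol in electronic energy with zero-point energy above the reactant at its lowest located minimum at ωB97M-V/def2-TZVP//B3LYP-D3(BJ)/def2-SVP in the gas phase. Next comes a barrier of 39.9 kcal/mol in enthalpy above the reactant at its lowest located minimum at ωB97M-V/def2-TZVP//B3LYP-D3(BJ)/def2-SVP in the gas phase. The ladder continues with a barrier of 37.4 kcal/mol in free energy (harmonic, 1 atm) above the reactant at its lowest located minimum at ωB97M-V/def2-TZVP//B3LYP-D3(BJ)/def2-SVP in the gas phase. Change the treatment of the low modes and you reach a barrier of 38.2 kcal/mol in free energy (low modes after Grimme, 1 atm) above the reactant at its lowest located minimum at ωB97M-V/def2-TZVP//B3LYP-D3(BJ)/def2-SVP in the gas phase. What is a standard state? It is the reference pressure or concentration to which a free energy is referred, a fixed molarity for a dissolved species. Switch the standard state and you arrive at a barrier of 37.4 kcal/mol in free energy (harmonic, 1 M) above the reactant at its lowest located minimum at ωB97M-V/def2-TZVP//B3LYP-D3(BJ)/def2-SVP in the gas phase. Change the low modes once again and you meet a barrier of 38.2 kcal/mol in free energy (low modes after Grimme, 1 M) above the reactant at its lowest located minimum at ωB97M-V/def2-TZVP//B3LYP-D3(BJ)/def2-SVP in the gas phase.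

Where else can you start the count? The path has an end of its own, and from it you get a barrier of 41.4 kcal/mol in electronic energy above the minimum at the reactant end of the path at ωB97M-V/def2-TZVP//B3LYP-D3(BJ)/def2-SVP in the gas phase.

Where does the step lead? The path offers a reaction energy of 7.7 kcal/mol in electronic energy between the minima at the two ends of the path at B3LYP-D3(BJ)/def2-SVP in the gas phase. You then have a reaction energy of 17.5 kcal/mol in electronic energy between the minima at the two ends of the path at ωB97M-V/def2-TZVP//B3LYP-D3(BJ)/def2-SVP in the gas phase. The step also shows a reaction energy of 21.9 kcal/mol in electronic energy between the separate, relaxed molecules of the two sides at ωB97M-V/def2-TZVP//B3LYP-D3(BJ)/def2-SVP in the gas phase. The blind forecast of 4.0 kcal/mol for the reaction energy in electronic energy between the separate, relaxed molecules of the two sides at ωB97M-V/def2-TZVP//B3LYP-D3(BJ)/def2-SVP in the gas phase was 17.9 kcal/mol too low.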